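Which bonds change when these two molecules combine, and what stands at the reacting atoms?

The structures as drawn are `C/[N+:4]([CH2-:3])=[CH:8]\[C:7](C)=O.CO[C:2]#[C:6]C>>CO[C:2]1=[C:6](C)[CH2:3][N:4](C)[C@H:8]1[C:7](C)=O`.

The step drawn here, read from left to right, is a 1,3-dipolar cycloaddition of an azomethine ylide to an alkyne.

In the ylide, C8 carries one hydrogen and an acetyl group attached through C7, and it is double-bonded to N4, which bears a formal positive charge and a methyl group. C3 is a methylene end with a formal negative charge, bonded to N4. In the alkyne, C2 bears a methoxy group, C6 bears a methyl group, and a triple bond joins the two carbons. The bond C8-C2 forms between the acetyl-bearing carbon and the methoxy-bearing carbon, and the bond C3-C6 forms between the methylene carbon and the methyl-bearing carbon. Two bonds form and none breaks. C2-C6 becomes a double bond in the product, where N4 is neutral and has single bonds to C3, C8 and its methyl group. The product has a five-membered ring of C2, C6, C3, N4 and C8, and C8 is a stereocentre as drawn.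

The geometries are those optimised in the gas phase, and a solvent model enters by single-point energies on them; barriers are heights above the separated molecules; every barrier here is an electronic energy at B3LYP-D3(BJ)/def2-SVP.

From the gas phase to a conductor-like polarizable continuum model of toluene this step's barrier goes from 2.6 kcal/mol to 4.3 kcal/mol, a shift of +1.7 kcal/mol with the change of medium.

Among the steps counted for the class, 208 in all, this change of medium moves the barrier by +1.5 kcal/mol in the median; +1.0 kcal/mol to +1.8 kcal/mol covers eight of ten steps; this step does not belong to those counted and lies within that span.

As for a further step of this class, the estimate of the barrier in the conductor-like model of toluene is the value in the gas phase plus 1.5 kcal/mol; the margin on that is 0.5 kcal/mol, the span's greatest distance from the median; the margin takes up the spread of the shift: how near a continuum model comes to a real solvent is another matter.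

This step's barrier by the rule is 2.6 kcal/mol plus 1.5 kcal/mol, which is 4.1 kcal/mol; the calculation in the conductor-like model of toluene gives 4.3 kcal/mol; the gap, 0.2 kcal/mol, lies inside the margin; with nothing added the gap would be 1.7 kcal/mol.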